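`Br[C:5]([CH:4]=[CH2:9])=[CH2:6].Fc1cc(F)cc([CH:3]=[O:7])c1`

Notes to self. Bromine sits on C5, right next to the methylene end C6, and C4 links C5 to the other methylene end C9. The aldehyde carbon C3 stands on a phenyl ring with two fluorines, and O7 is its oxygen. As drawn: `Br[C:5]([CH:4]=[CH2:9])=[CH2:6].Fc1cc(F)cc([CH:3]=[O:7])c1>>Fc1cc(F)cc([C@@H:3]2[CH2:9][CH:4]=[C:5](Br)[CH2:6][O:7]2)c1`. C9-C3 and C6-O7 are the two bonds that form, and the product is a six-membered ring holding O7, with bromine still on C5. C4-C5 rises to a double bond, and C3-O7, C4-C9 and C5-C6 drop to single bonds.

The step drawn here, read from left to right, is a hetero-Diels-Alder reaction of a diene with a heterodienophile.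

What should the climb look like from the structures alone? The forecaster reasoned that a carbonyl group would be a poorer partner than an alkene because its double bond is strong. It reasoned that the two fluorines should help a little, that the bromine on C5 should hurt slightly, and that the two effects should roughly cancel. For the overall energy change, the forecaster reasoned that trading two pi bonds for two sigma bonds would release energy. It thought the gain would be smaller than in an all-carbon case because the carbonyl pi bond is strong and the aldehyde would lose its conjugation with the ring.

Time for energies. The level is ωB97M-V/def2-TZVP//B3LYP-D3(BJ)/def2-SVP in the gas phase, the energies are given in electronic energy and a barrier is counted from the separated molecules, unless something else is named. The transition state is the exo one, and the reacting atoms form a ring of six atoms in it. The calculation gives a barrier of 26.9 kcal/mol above the separated molecules, in electronic energy at ωB97M-V/def2-TZVP//B3LYP-D3(BJ)/def2-SVP in the gas phase. The blind forecast of 29.5 kcal/mol for the barrier in electronic energy above the separated molecules at ωB97M-V/def2-TZVP//B3LYP-D3(BJ)/def2-SVP in the gas phase was 2.6 kcal/mol too high.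

Now through the kinds of energy. The next kind along has a barrier of 28.6 kcal/mol above the separated molecules, in electronic energy with zero-point energy at ωB97M-V/def2-TZVP//B3LYP-D3(BJ)/def2-SVP in the gas phase. Then comes a barrier of 27.9 kcal/mol above the separated molecules, in enthalpy at ωB97M-V/def2-TZVP//B3LYP-D3(BJ)/def2-SVP in the gas phase. The free energy of activation is the difference in free energy between the saddle point and the starting molecules, and it is the quantity that enters the rate constant. Here the saddle point stands at a barrier of 41.7 kcal/mol above the separated molecules, in free energy (harmonic, 1 atm) at ωB97M-V/def2-TZVP//B3LYP-D3(BJ)/def2-SVP in the gas phase. Swapping the standard state leads to a barrier of 39.8 kcal/mol above the separated molecules, in free energy (harmonic, 1 M) at ωB97M-V/def2-TZVP//B3LYP-D3(BJ)/def2-SVP in the gas phase. The low modes get their own treatment in a barrier of 43.0 kcal/mol above the separated molecules, in free energy (low modes after Grimme, 1 atm) at ωB97M-V/def2-TZVP//B3LYP-D3(BJ)/def2-SVP in the gas phase. Moving that one to the other standard state brings a barrier of 41.1 kcal/mol above the separated molecules, in free energy (low modes after Grimme, 1 M) at ωB97M-V/def2-TZVP//B3LYP-D3(BJ)/def2-SVP in the gas phase.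

Where does the count start? Everything so far starts from the separated molecules. The two partners also form a complex at the reactant end of the path, and from there the calculation has a barrier of 30.6 kcal/mol above the complex of the two partners, in electronic energy at ωB97M-V/def2-TZVP//B3LYP-D3(BJ)/def2-SVP in the gas phase. The same zero in free energy comes with a barrier of 34.5 kcal/mol above the complex of the two partners, in free energy (harmonic, 1 atm) at ωB97M-V/def2-TZVP//B3LYP-D3(BJ)/def2-SVP in the gas phase. The gap between the two zeros has its own number. Counted from the complex of the two partners the barrier in electronic energy at B3LYP-D3(BJ)/def2-SVP in the gas phase is 4.8 kcal/mol higher than counted from the separated molecules. One caution: in a basis of this size each partner borrows the other's basis functions once the two are close, which lowers the complex and the transition state by a few kcal/mol against the separated molecules (basis-set superposition).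

The step ends on a reaction energy that comes to -19.9 kcal/mol between the minima at the two ends of the path, in electronic energy at B3LYP-D3(BJ)/def2-SVP in the gas phase. The better pairing of methods has a reaction energy that comes to -22.8 kcal/mol between the minima at the two ends of the path, in electronic energy at ωB97M-V/def2-TZVP//B3LYP-D3(BJ)/def2-SVP in the gas phase. A third count shows a reaction energy that comes to -26.5 kcal/mol between the separate, relaxed molecules of the two sides, in electronic energy at ωB97M-V/def2-TZVP//B3LYP-D3(BJ)/def2-SVP in the gas phase. The blind forecast of -13.0 kcal/mol for the reaction energy in electronic energy between the separate, relaxed molecules of the two sides at ωB97M-V/def2-TZVP//B3LYP-D3(BJ)/def2-SVP in the gas phase was 13.5 kcal/mol too high.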